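Start with the bonds, all of them in this drawing: `CC1(C2CC2)C[C:7](=[O+:1][O-:2])C1>>CC1(C2CC2)C[C:7]2(C1)[O:1][O:2]2`. C7-O2 is the one new bond that has to be made. C7-O1 drops to a single bond. Nothing is broken as drawn: O1 and O2 stay joined to each other, and the plus charge on O1 and the minus charge on O2 are gone in the product. C7 sits in a four-membered carbon ring, and the ring carbon across from it carries a methyl group and a cyclopropyl group. The product has a new three-membered ring of C7, O1 and O2, which shares C7 with the four-membered ring. As drawn, from left to right, this step is a closure of a carbonyl oxide to a dioxirane.

Anyone who makes molecules wants to put a number on that ring closure. How high is the step? And how far does that height differ when the same structures are priced at other levels? The saddle point and the minima on both sides were optimised at B3LYP-D3(BJ)/def2-SVP, and every other level here is a single point on those structures. What follows is electronic energy at B3LYP-D3(BJ)/def2-SVP in the gas phase, with each barrier counted from the reactant at its lowest located minimum, wherever nothing else is named. The climb to the saddle point comes out as a 20.4 kcal/mol barrier above the reactant at its lowest located minimum, in electronic energy at B3LYP-D3(BJ)/def2-SVP in the gas phase.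

Now the same structures go through the other levels, one name at a time. The first entry is a 20.2 kcal/mol barrier above the reactant at its lowest located minimum, in electronic energy at B3LYP/def2-SVP//B3LYP-D3(BJ)/def2-SVP in the gas phase. Next in line comes an 18.7 kcal/mol barrier above the reactant at its lowest located minimum, in electronic energy at B3LYP/6-31G(d)//B3LYP-D3(BJ)/def2-SVP in the gas phase. The ring closure then costs an 18.8 kcal/mol barrier above the reactant at its lowest located minimum, in electronic energy at B3LYP-D3(BJ)/6-31G(d)//B3LYP-D3(BJ)/def2-SVP in the gas phase. Another name on the list brings a 20.6 kcal/mol barrier above the reactant at its lowest located minimum, in electronic energy at M06-2X/6-31G(d)//B3LYP-D3(BJ)/def2-SVP in the gas phase. The last single point gives the step a 19.8 kcal/mol barrier above the reactant at its lowest located minimum, in electronic energy at ωB97X-D/def2-TZVP//B3LYP-D3(BJ)/def2-SVP in the gas phase.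

Now the other end of the path, the product with its three-membered ring. The optimised structures give a reaction energy of -21.2 kcal/mol between the reactant and the product, each at its lowest located minimum, in electronic energy at B3LYP-D3(BJ)/def2-SVP in the gas phase. The first single point has a reaction energy of -21.6 kcal/mol between the reactant and the product, each at its lowest located minimum, in electronic energy at B3LYP/def2-SVP//B3LYP-D3(BJ)/def2-SVP in the gas phase. Next in line comes a reaction energy of -22.6 kcal/mol between the reactant and the product, each at its lowest located minimum, in electronic energy at B3LYP/6-31G(d)//B3LYP-D3(BJ)/def2-SVP in the gas phase. The list goes on with a reaction energy of -22.2 kcal/mol between the reactant and the product, each at its lowest located minimum, in electronic energy at B3LYP-D3(BJ)/6-31G(d)//B3LYP-D3(BJ)/def2-SVP in the gas phase. Another name brings a reaction energy of -28.7 kcal/mol between the reactant and the product, each at its lowest located minimum, in electronic energy at M06-2X/6-31G(d)//B3LYP-D3(BJ)/def2-SVP in the gas phase. The last single point gives a reaction energy of -24.2 kcal/mol between the reactant and the product, each at its lowest located minimum, in electronic energy at ωB97X-D/def2-TZVP//B3LYP-D3(BJ)/def2-SVP in the gas phase.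

How far does each barrier stand from the one at the geometry's own level? The dispersion term is an item of its own: at B3LYP-D3(BJ)/def2-SVP, in electronic energy, the D3(BJ) dispersion term moves the barrier, counted from the reactant at its lowest located minimum, by 0.2 kcal/mol: the two values count as about the same. Turning to the other basis set, from B3LYP-D3(BJ)/def2-SVP to B3LYP/6-31G(d)//B3LYP-D3(BJ)/def2-SVP the barrier, counted from the reactant at its lowest located minimum, falls by 1.7 kcal/mol (this shift includes the effect of dropping the dispersion correction); both barriers are in electronic energy in the gas phase. With the dispersion term kept on that basis set, from B3LYP-D3(BJ)/def2-SVP to B3LYP-D3(BJ)/6-31G(d)//B3LYP-D3(BJ)/def2-SVP the barrier, counted from the reactant at its lowest located minimum, falls by 1.6 kcal/mol; both barriers are in electronic energy in the gas phase. Further down the list, from B3LYP-D3(BJ)/def2-SVP to M06-2X/6-31G(d)//B3LYP-D3(BJ)/def2-SVP the barrier, counted from the reactant at its lowest located minimum, moves by 0.2 kcal/mol: the two values count as about the same; both barriers are in electronic energy in the gas phase. To close the list, from B3LYP-D3(BJ)/def2-SVP to ωB97X-D/def2-TZVP//B3LYP-D3(BJ)/def2-SVP the barrier, counted from the reactant at its lowest located minimum, moves by 0.6 kcal/mol: the two values count as about the same; both barriers are in electronic energy in the gas phase.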